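`[H]/N=[CH:2]\[C:4](=C)/[N:3]=[C:5](\C)O`

Three atoms make up the ring in which the bonds change at the saddle point: C2, N3 and C4. In the reactant `[H]/N=[CH:2]\[C:4](=C)/[N:3]=[C:5](\C)O` the imine carbon C2 is bonded to C4, and C4 also carries a terminal methylene group and the nitrogen N3. N3 in turn is doubly bonded to C5, the carbon that bears a methyl group and a hydroxyl group.

What has to happen to reach the product `[H]/N=[CH:2]\[N+:3]([C-:4]=C)=[C:5](\C)O`? The imine carbon moves from one neighbour to the next. The bond C4-C2 breaks, and the bond C2-N3 forms. N3 then has three partners and is drawn with a positive formal charge, while C4 keeps only N3 and the methylene group and is drawn with a negative formal charge. A neutral chain has become a structure with two opposite formal charges on adjacent atoms.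

Where do the geometries come from? The saddle point and the minima on both sides of it were optimised at B3LYP-D3(BJ)/def2-SVP in the gas phase. The three other levels are single points on those same structures.

Two things are open. How high is the barrier of this shift, and how much does the number move when the level is changed? To speak of energies a convention is needed: unless something else is named, an energy here is an electronic energy at B3LYP-D3(BJ)/def2-SVP in the gas phase, and a barrier is counted from the minimum at the reactant end of the path.

What does the dispersion term contribute? The calculation gives a direct answer: at B3LYP-D3(BJ)/def2-SVP, in electronic energy, the D3(BJ) dispersion term moves the barrier, counted from the minimum at the reactant end of the path, by 0.8 kcal/mol, which counts as about the same.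

What happens on leaving the geometry's own level for the second of the names? According to the calculation, going from B3LYP-D3(BJ)/def2-SVP to M06-2X/def2-TZVP//B3LYP-D3(BJ)/def2-SVP, in electronic energy in the gas phase, raises the barrier, counted from the minimum at the reactant end of the path, by 1.4 kcal/mol.

And for the third name? Here the calculation finds that going from B3LYP-D3(BJ)/def2-SVP to ωB97M-V/def2-TZVP//B3LYP-D3(BJ)/def2-SVP, in electronic energy in the gas phase, raises the barrier, counted from the minimum at the reactant end of the path, by 3.9 kcal/mol.

Now the barriers themselves, in the same order of levels. For the migration of C2 the calculation gives this result: with the saddle point and the minima on both sides kept as optimised at B3LYP-D3(BJ)/def2-SVP, the barrier in electronic energy above the minimum at the reactant end of the path in the gas phase comes to 82.3 kcal/mol at B3LYP-D3(BJ)/def2-SVP, 81.5 kcal/mol at B3LYP/def2-SVP, 83.7 kcal/mol at M06-2X/def2-TZVP and 86.2 kcal/mol at ωB97M-V/def2-TZVP.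

What remains is the energy of the charge-separated product against the reactant. At the geometry's own level the calculation gives a reaction energy in electronic energy between the minima at the two ends of the path at B3LYP-D3(BJ)/def2-SVP in the gas phase that comes to 61.7 kcal/mol. With the dispersion term left out it gives a reaction energy in electronic energy between the minima at the two ends of the path at B3LYP/def2-SVP//B3LYP-D3(BJ)/def2-SVP in the gas phase that comes to 61.9 kcal/mol. The next level in the series yields a reaction energy in electronic energy between the minima at the two ends of the path at M06-2X/def2-TZVP//B3LYP-D3(BJ)/def2-SVP in the gas phase that comes to 63.2 kcal/mol. The final single points yield a reaction energy in electronic energy between the minima at the two ends of the path at ωB97M-V/def2-TZVP//B3LYP-D3(BJ)/def2-SVP in the gas phase that comes to 63.9 kcal/mol.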